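The azide `C=C[N:3]=[N+:7]=[N-:2]` carries a vinyl group on N3, has N7 as its central nitrogen and ends in the terminal nitrogen N2. The alkene `[CH2:1]=[C:9](C)C1CC1` has a methylene end, C1, and a substituted end, C9, which bears a methyl group and a cyclopropyl group. The reaction as drawn is `C=C[N:3]=[N+:7]=[N-:2].C[C:9](C1CC1)=[CH2:1]>>C=C[N:3]1[N:7]=[N:2][C@@:9](C)(C2CC2)[CH2:1]1`. N3-C1 and N2-C9 form, and a ring of five atoms closes in the product `C=C[N:3]1[CH2:1][C@:9](C)(C2CC2)[N:2]=[N:7]1`. In that ring C9 is bonded to N2, C1, the methyl group and the cyclopropyl group. The second member uses the same azide with the alkene `[CH2:1]=[C:9](C)C(C)=O`, where an acetyl group stands in place of the cyclopropyl group. The group that varies thus sits directly on C9, an atom that gains a new bond.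

The forecaster reasoned that the decision would rest on electronics. It reasoned that the acetyl group would pull electron density out of the alkene and make C1 the electron-poor carbon. The forecaster thought that this polarisation would suit the bonding of N2 to C9 and of N3 to C1. The cyclopropyl group was thought to be a mild donor that would gain little from this azide. The forecaster argued that such a donor would direct C1 toward N2 and would run against the drawn regiochemistry. The forecaster expected the acetyl member to have the lower barrier by a clear gap.

Here the level is ωB97M-V/def2-TZVP//B3LYP-D3(BJ)/def2-SVP in the gas phase, energies are told in electronic energy and a barrier is measured from the separated molecules, save where something else is named. The blind forecast that the acetyl member would have the lower barrier holds: the barrier in electronic energy above the separated molecules at ωB97M-V/def2-TZVP//B3LYP-D3(BJ)/def2-SVP in the gas phase for the acetyl member, 18.6 kcal/mol, is lower than that for the cyclopropyl member, 21.7 kcal/mol. On the size of the difference, the blind forecast of 2.5 kcal/mol for the gap by which the acetyl member would lie below the other, both barriers taken in electronic energy above the separated molecules at ωB97M-V/def2-TZVP//B3LYP-D3(BJ)/def2-SVP in the gas phase, came out 0.6 kcal/mol too small, which counts as a hit. In the calculation, the barrier in electronic energy above the separated molecules at ωB97M-V/def2-TZVP//B3LYP-D3(BJ)/def2-SVP in the gas phase of the cyclopropyl member lies 3.1 kcal/mol above that of the acetyl member. The two barriers can also be read at the geometry level alone, where the barrier in electronic energy above the separated molecules at B3LYP-D3(BJ)/def2-SVP in the gas phase for the acetyl member, 11.9 kcal/mol, is lower than that for the cyclopropyl member, 15.0 kcal/mol.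

The question now moves to the transition states, and to the two new bonds one at a time. The bond at the carbon that carries the varied group is N2-C9. There, N2-C9 at the transition state of the acetyl member, 2.27 Å, is longer than that bond at the transition state of the cyclopropyl member, 2.15 Å. At the methylene end the bond in question is N3-C1, and N3-C1 at the transition state of the cyclopropyl member, 2.16 Å, is longer than that bond at the transition state of the acetyl member, 2.08 Å. Within each member the two bonds can be set side by side. N3-C1 at the transition state of the acetyl member, 2.08 Å, is shorter than N2-C9, 2.27 Å. For the other member, N3-C1 at the transition state of the cyclopropyl member, 2.16 Å, and N2-C9, 2.15 Å, are about the same. Bond orders are Wiberg bond orders in the IAO basis and charges are IAO charges, at B3LYP-D3(BJ)/def2-SVP. On this footing, the transition state is early in both members. Where the step ends, the reaction energy in electronic energy between the separate, relaxed molecules of the two sides at ωB97M-V/def2-TZVP//B3LYP-D3(BJ)/def2-SVP in the gas phase for the acetyl member, -32.2 kcal/mol, is higher than that for the cyclopropyl member, -34.9 kcal/mol.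

The charges on the reacting atoms come next, taken member beside member. At the terminal nitrogen, the charge on N2 at the transition state of the acetyl member, -0.15 e, and that at the transition state of the cyclopropyl member, -0.16 e, are about the same. At the carbon that carries the varied group, the charge on C9 at the transition state of the acetyl member, -0.06 e, is more negative than that at the transition state of the cyclopropyl member, 0.03 e. At the methylene end, the charge on C1 at the transition state of the acetyl member, -0.21 e, is more positive than that at the transition state of the cyclopropyl member, -0.25 e.

Does the charge on C1 go along with the barrier in this pair?

In this pair the lower barrier in electronic energy above the separated molecules at ωB97M-V/def2-TZVP//B3LYP-D3(BJ)/def2-SVP in the gas phase goes with the less negative charge on C1 at the transition state.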